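As drawn, in `[N-:1]=[N+:3]=[O:2].C/[CH:4]=[CH:8]/C1CCCC1>>C[C@@H:4]1[O:2][N:3]=[N:1][C@H:8]1C1CCCC1`, a methyl group sits on C4 and a cyclopentyl group on C8, and each of these two alkene carbons also bears one hydrogen. As drawn, from left to right, this step is a 1,3-dipolar cycloaddition of nitrous oxide to an alkene. Two molecules stand on the left. Nitrous oxide is a chain of three atoms with N3 in the centre: N3 carries a formal positive charge, N1 a formal negative charge, and O2 carries none. Its partner is an alkene whose C4-C8 double bond has the methyl and cyclopentyl groups on opposite sides. One molecule stands on the right, free of formal charges: a five-membered ring that runs C4, O2, N3, N1, C8 and back to C4, and whose one double bond joins the two nitrogens. Two bonds are new on the product side: O2-C4 forms at the carbon with the methyl group, and N1-C8 forms at the carbon with the cyclopentyl group. Two bonds are drawn double on the left and single on the right: C4-C8 drops to a single bond, and O2-N3 drops to a single bond. Every atom of both reactants stands in the product. In the product, C4 bears O2, C8, the methyl group and a hydrogen, while C8 bears N1, C4, the cyclopentyl group and a hydrogen, and each of the two is drawn as a stereocentre. Electronic energies in the gas phase are used throughout; the geometries come from B3LYP-D3(BJ)/def2-SVP and stay the same at both levels; reaction energies are differences between the separate, relaxed molecules of the two sides. From B3LYP-D3(BJ)/def2-SVP to ωB97M-V/def2-TZVP this step's reaction energy goes from -10.0 kcal/mol to -14.6 kcal/mol: a shift of -4.6 kcal/mol. In this class, with 284 steps counted, the median shift is -4.8 kcal/mol and eight of ten fall between -6.0 kcal/mol and -3.9 kcal/mol; this step, one of those counted, lies inside that span. With a further step of this class in hand, take 4.8 kcal/mol off the value at B3LYP-D3(BJ)/def2-SVP, and the result estimates that step's reaction energy at ωB97M-V/def2-TZVP; 1.2 kcal/mol is the margin, that span's farthest reach from its median; the margin tells how well the one level can stand in for the other in this class, not how accurate either is. This step by the rule: -10.0 kcal/mol less 4.8 kcal/mol comes to -14.8 kcal/mol, where ωB97M-V/def2-TZVP gives -14.6 kcal/mol, a gap of 0.2 kcal/mol, inside the margin; if the 4.8 kcal/mol is left out, the gap comes to 4.6 kcal/mol.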